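The forecaster thought of the tether. I take the same drawing and read it slowly: `FC(F)(F)[C:2](COC/[CH:6]=[CH:7]/[CH:3]=[CH2:9])=[CH2:8]>>FC(F)(F)[C@:2]12COC[C@H:6]1[CH:7]=[CH:3][CH2:9][CH2:8]2`.

As drawn, from left to right, this step is an intramolecular Diels-Alder reaction.

I start with the atoms. C6, C7, C3 and C9 make a chain of four carbons. C7-C6 and C9-C3 are double bonds as drawn. C9 is a methylene end of that chain. C2 carries the trifluoromethyl group, and C8-C2 is a third double bond. C8 is a second methylene end. A methylene, the ether oxygen and another methylene link C6 to C2. That linking chain has three atoms. I count the bonds next. Two bonds form: C9-C8 and C6-C2. C3-C7 rises to a double bond. C9-C3, C7-C6 and C8-C2 each drop to a single bond. The product holds a five-membered ring with the oxygen in it, fused to a six-membered ring. That much I can read from the drawing alone.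

Now the reasoning made from the structures. The forecaster reasoned that the trifluoromethyl group should give some electronic activation. It reasoned that C2 would become a fully substituted carbon, and that this should slow bond formation there. The forecaster expected C6-C2 to be the longer bond at the transition state, and expected C9-C8 to be further advanced. It thought that the short tether should hold C6 and C2 close, and that the difference between the bonds should stay moderate. The forecaster judged the barrier from the non-conjugating group and the new quaternary centre. The forecaster expected a central transition state.

I go to the calculation now, one item at a time. The saddle point I follow has a cis ring fusion. The path runs in one stage.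

I take the bond between the two methylene ends. The optimised saddle point has C9-C8 at 2.18 Å at the transition state. The forecast of 2.18 Å for C9-C8 is exactly the calculated value and counts as a hit. Then comes C9-C8 at 1.53 Å at the product end of the path.

Now the bond beside the tether. Here the calculation has C6-C2 at 2.34 Å at the transition state. The forecast of 2.32 Å for C6-C2 is 0.02 Å shorter than the calculated value and counts as a hit. Then comes C6-C2 at 1.55 Å at the product end of the path. I set the two side by side: C9-C8 at the transition state, 2.18 Å, is shorter than C6-C2, 2.34 Å.

Distances are settled, so I turn to electrons. By bond order is meant the Wiberg bond order in the IAO basis, by charge the IAO charge, at B3LYP-D3(BJ)/def2-SVP. The two new bonds show a bond order of 0.40 for C9-C8 at the transition state and a bond order of 0.28 for C6-C2. The three bonds drawn double on the left show a bond order of 1.49 for C9-C3, a bond order of 1.52 for C7-C6 and a bond order of 1.49 for C8-C2. The central bond of the chain shows a bond order of 1.37 for C3-C7.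

How far have the new bonds come? C9-C8 has covered 39% of the way to its product bond order. C6-C2 has covered 29% of the way to its product bond order. On average the two forming bonds stand at 34% of their change in bond order.

That brings me to the place of the saddle point on the path. The blind forecast that the transition state would be central does not hold: the transition state is early.

I look at the charges next, each atom beside itself. The calculation assigns a charge of -0.05 e on C2 at the reactant end of the path and a charge of -0.08 e on C2 at the transition state. At the other new bond's end I read a charge of -0.28 e on C9 at the reactant end of the path and a charge of -0.24 e on C9 at the transition state.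

Energies come last. The level is ωB97M-V/def2-TZVP//B3LYP-D3(BJ)/def2-SVP in the gas phase, the energies are given in free energy (low modes after Grimme, 1 atm) and a barrier is counted from the reactant at its lowest located minimum, unless something else is named. The step as a whole comes with a reaction energy of -35.7 kcal/mol in free energy (low modes after Grimme, 1 atm) between the reactant and the product, each at its lowest located minimum at ωB97M-V/def2-TZVP//B3LYP-D3(BJ)/def2-SVP in the gas phase.

What does a continuum medium do to the climb? Going from the gas phase to the SMD (solvation model based on density) continuum model of acetonitrile at B3LYP-D3(BJ)/def2-SVP, in electronic energy, moves the barrier, counted from the reactant at its lowest located minimum, by 0.5 kcal/mol: the two values count as about the same. Going from the gas phase to the SMD (solvation model based on density) continuum model of toluene at B3LYP-D3(BJ)/def2-SVP, in electronic energy, moves the barrier, counted from the reactant at its lowest located minimum, by 0.3 kcal/mol: the two values count as about the same.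

One question remains, the height of the climb across the methods. Keeping the structures of the saddle point and of the minima on both sides as B3LYP-D3(BJ)/def2-SVP gave them, the barrier in free energy (low modes after Grimme, 1 atm) above the reactant at its lowest located minimum in the gas phase is 23.1 kcal/mol at B3LYP-D3(BJ)/def2-SVP, 28.8 kcal/mol at B3LYP/6-31G(d), 27.5 kcal/mol at M06-2X/def2-TZVP, 23.2 kcal/mol at PBE0-D3(BJ)/def2-TZVP and 28.0 kcal/mol at ωB97M-V/def2-TZVP. The blind forecast of 28.0 kcal/mol for the barrier in free energy (low modes after Grimme, 1 atm) above the reactant at its lowest located minimum at ωB97M-V/def2-TZVP//B3LYP-D3(BJ)/def2-SVP in the gas phase is exactly the calculated value and counts as a hit.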